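The bonds at stake in `C[CH:1]=[C:6]=O.C1COC([CH:4]=[O:3])O1>>C[C@@H:1]1[C:6](=O)[O:3][C@@H:4]1C1OCCO1` are four: C1-C4 forms, C6-O3 forms, C1-C6 drops to a single bond and C4-O3 drops to a single bond. Nothing falls apart as drawn: each of the two old double bonds stays on as a single bond between the same atoms.

The step drawn here, read from left to right, is a [2+2] cycloaddition of a ketene with a carbonyl compound to a beta-lactone.

Which molecule brings which atoms? The ketene is `C[CH:1]=[C:6]=O`. Its chain runs from C1 to C6 and on to an oxygen atom, with a double bond on each side of C6. The aldehyde is `C1COC([CH:4]=[O:3])O1`. Its carbonyl group is made up of C4 and O3.

What sits on the reacting atoms? C1 bears a methyl group and a hydrogen. C6 bears nothing beyond its doubly bonded oxygen. O3 bears no other group. C4 bears a hydrogen and a dioxolane ring, joined through the ring carbon that stands between the two ring oxygens.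

What is that substituent as drawn? The ring is five-membered, with two oxygen atoms, two methylene groups and the one carbon that carries the aldehyde group. That carbon is an acetal carbon with one hydrogen of its own. None of the ring's bonds stands on the list of bonds that change.

What does the product look like? It is `C[C@@H:1]1[C:6](=O)[O:3][C@@H:4]1C1OCCO1`. The atoms C1, C6, O3 and C4 now stand in one ring, joined by C1-C6, C6-O3, C4-O3 and C1-C4. The lactone ring of the product is four-membered.

What has become of each reacting atom? C6 keeps its doubly bonded oxygen, now as the carbonyl group of the lactone, and has single bonds to C1 and O3. O3 is now the ring oxygen, with single bonds to C4 and C6. C1 still holds its methyl group and its hydrogen, and C4 still holds its hydrogen and the dioxolane ring. Both C1 and C4 are drawn as stereocentres, each with a set configuration. No hydrogen moves from one atom to another.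

How far a bond has come means the share that it has made of its change in Wiberg bond order between the path's two ends; energies are electronic, at B3LYP-D3(BJ)/def2-SVP, in the gas phase, counted from the complex of the two partners.

The barrier comes to 23.7 kcal/mol, the reaction energy to -31.1 kcal/mol.

The saddle point in numbers: C1-C4 2.20 Å (bond order 0.32) and C6-O3 1.92 Å (bond order 0.34).

33%: so far, on the mean, the two forming bonds have come at the saddle point; over 342 steps of the class, computed alike, the median is 34%, and the middle eight tenths run from 29% to 41%: this step lies inside that span.

Halved at the median of their reaction energies, -30.7 kcal/mol, these steps show a median of 32% at the saddle points of the more downhill half and of 36% in the other half: 4 points apart, the more downhill half the less far along, but step by step the tie is weak (a correlation of +0.33 between reaction energy and progress; under +0.50): in this class the two halves do not part clearly; this step is of the more downhill half.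

Beside two other classes computed alike, from the most downhill on, each with its median reaction energy and the median of how far the bonds have come at its saddle points: a Curtius rearrangement, 165 steps: -47.7 kcal/mol, 35%; this step's class, 342 steps: -30.7 kcal/mol, 34%; a [1,5]-sigmatropic shift of a silyl group around a cyclopentadiene ring, 152 steps: +1.4 kcal/mol, 51%.

Within 7 points of the median of this step's class: there lie eight of ten or more of its steps, and so much a next step of the class has to allow for. At the more reliable ωB97M-V/def2-TZVP the median reaction energy for the Curtius rearrangement would be about -56 kcal/mol in place of -47.7 kcal/mol.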